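Start with what you can read off the drawing: `C/[N:3]=[N+:7](\C)[N-:4]C(=O)C(F)(F)F.CO/[CH:1]=[CH:9]/C>>CO[C@H:1]1[N:3](C)[N:7](C)[N:4](C(=O)C(F)(F)F)[C@@H:9]1C`. What sits on the nitrogen chain? N3 carries a methyl group and stands in a double bond to N7. N7 carries a second methyl group and the formal positive charge. N4 carries the formal negative charge and the trifluoroacetyl group, a carbonyl with a trifluoromethyl group on its carbon. You have three nitrogens in a row, then, and the two ends of that row differ: a methyl group at N3, an acyl group at N4.

And the other molecule? It has one carbon-carbon double bond, C1-C9, with a methoxy group on C1 and a methyl group on C9, and each of these two carbons bears one hydrogen.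

Now turn to the right-hand side. Which atoms are newly joined? The methoxy-bearing carbon C1 is bonded to N3, and the methyl-bearing carbon C9 is bonded to N4, the nitrogen with the trifluoroacetyl group. Two new bonds are drawn: N3-C1 forms and N4-C9 forms. Does anything break outright? Nothing does, as drawn. N3-N7 drops to a single bond, and C1-C9 drops to a single bond.

Walk round the product ring: C1, N3, N7, N4, C9 and back to C1. That is five atoms, three of them nitrogen. Every group you met on the left is still in place: the methoxy group on C1, the methyl group on C9, a methyl group on each of N3 and N7, the trifluoroacetyl group on N4. The formal charges of the chain are gone, and C1 and C9 are now drawn as stereocentres.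

This step passes through one saddle point, the exo one. Endo and exo go by the alkene's methyl group here, and not by its ether group. How high is the barrier to it?

Each number in a solvent rests on single points at the gas-phase geometries, in electronic energy at B3LYP-D3(BJ)/def2-SVP, and is set against the gas phase; the barrier is counted from the complex of the two partners; up to 0.5 kcal/mol counts as about the same. The calculation gives a barrier of 17.5 kcal/mol in the gas phase. For acetonitrile, the conductor-like model raises the barrier by 3.0 kcal/mol; SMD raises it by 3.2 kcal/mol. For toluene, the conductor-like model raises the barrier by 1.7 kcal/mol; SMD raises it by 1.0 kcal/mol. Of the two solvents in the conductor-like model, acetonitrile gives the higher barrier, by 1.3 kcal/mol. Charges are IAO charges. The labelled atoms are the three chain nitrogens N3, N7 and N4 and the two carbons C1 and C9 of the double bond: at them N3-C1 and N4-C9 form, and N3-N7 and C1-C9 each drop to a single bond. The labelled atoms bear 0.29 e less charge, whatever its sign, at the transition state than at the reactant end of the path. Of every 100 steps computed alike whose labelled atoms bear over 0.10 e less charge, signs aside, at the transition state, acetonitrile in the conductor-like model lowers the barrier in 31, leaves it about the same in 35 and raises it in 34: this step is one of the 34 with the higher barrier; in SMD acetonitrile raises this step's barrier.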